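How much does the barrier of this step depend on the level of theory?

Start from the bonds that the drawing asks for, in `CC(=O)O[C:9]1=[C:4](C)[N:8](c2ccccc2)[C:3](=[O:5])[C:6]1=[O:2]>>CC(=O)O[C:9](/[C:4](C)=[N:8]/c1ccccc1)=[C:6]=[O:2].[C-:3]#[O+:5]`. N8-C3 breaks and C3-C6 breaks. No bond forms between atoms that were apart. The five-membered ring of N8, C3, C6, C9 and C4 opens, and C3 leaves with O5 as carbon monoxide. The phenyl group stays on N8, the methyl group on C4 and the acetoxy group on C9. In the chain that remains, N8-C4 rises to a double bond, C9-C4 drops to a single bond and C6-C9 rises to a double bond. C3-O5 rises to a triple bond. The step drawn here, read from left to right, is a loss of carbon monoxide from a pyrrole-2,3-dione to an imidoylketene.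

The saddle point and the minima on both sides were optimised at B3LYP-D3(BJ)/def2-SVP in gas phase, and every other level is a single point on those geometries. How high is the saddle point at the geometry's own level? What does each single point give for that barrier, and for the energy between the two sides?

What follows is electronic energy at B3LYP-D3(BJ)/def2-SVP in the gas phase wherever nothing else is named, with each barrier counted from the reactant at its lowest located minimum. The reactant in this ring opening faces a barrier in electronic energy above the reactant at its lowest located minimum at B3LYP-D3(BJ)/def2-SVP in the gas phase that comes to 45.8 kcal/mol. Take next the level that differs in its basis set alone: its single point yields a barrier in electronic energy above the reactant at its lowest located minimum at B3LYP-D3(BJ)/6-31G(d)//B3LYP-D3(BJ)/def2-SVP in the gas phase that comes to 43.1 kcal/mol. The level that differs in both functional and basis set yields a barrier in electronic energy above the reactant at its lowest located minimum at ωB97M-V/def2-TZVP//B3LYP-D3(BJ)/def2-SVP in the gas phase that comes to 43.5 kcal/mol.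

Now the two sides of the step, the ring on the left and the open chain with carbon monoxide on the right. The geometry's own level has a reaction energy of 42.7 kcal/mol in electronic energy between the separate, relaxed molecules of the two sides at B3LYP-D3(BJ)/def2-SVP in the gas phase. The single point with the other basis set has a reaction energy of 41.0 kcal/mol in electronic energy between the separate, relaxed molecules of the two sides at B3LYP-D3(BJ)/6-31G(d)//B3LYP-D3(BJ)/def2-SVP in the gas phase. The remaining single point has a reaction energy of 33.8 kcal/mol in electronic energy between the separate, relaxed molecules of the two sides at ωB97M-V/def2-TZVP//B3LYP-D3(BJ)/def2-SVP in the gas phase.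

That leaves your question itself, how large the shift in the barrier is at each level, taken in the same order. Set against B3LYP-D3(BJ)/def2-SVP, B3LYP-D3(BJ)/6-31G(d)//B3LYP-D3(BJ)/def2-SVP lowers the barrier, counted from the reactant at its lowest located minimum, by 2.7 kcal/mol, both in electronic energy in the gas phase. Then, set against B3LYP-D3(BJ)/def2-SVP, ωB97M-V/def2-TZVP//B3LYP-D3(BJ)/def2-SVP lowers the barrier, counted from the reactant at its lowest located minimum, by 2.3 kcal/mol, both in electronic energy in the gas phase.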